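`[CH:3]#[N+:8][O-:4].C/[N:1]=[CH:7]/CC(F)(F)F>>C[N:1]1[CH:3]=[N:8][O:4][C@@H:7]1CC(F)(F)F`

`FC(F)(F)[C:3]#[N+:8][O-:4].C/[N:1]=[CH:7]/CC(F)(F)F>>C[N:1]1[C:3](C(F)(F)F)=[N:8][O:4][C@H:7]1CC(F)(F)F`

Each of the two reactions drawn here, read from left to right, is a 1,3-dipolar cycloaddition of a nitrile oxide to an imine.

The hydrogen member and the trifluoromethyl member start from the same imine, `C/[N:1]=[CH:7]/CC(F)(F)F`. Its nitrogen, N1, carries a methyl group, and its carbon, C7, carries one hydrogen and a trifluoroethyl group, with a double bond joining N1 and C7. The other molecule in each reaction is a nitrile oxide, a chain of three atoms: C3, N8 and O4. C3 and N8 share a triple bond, N8 bears a formal plus charge and O4 a formal minus charge. In both members two bonds form: C3-N1, from the nitrile oxide carbon to the imine nitrogen, and O4-C7, from the nitrile oxide oxygen to the imine carbon. No bond is lost as drawn: C3-N8 goes from a triple bond to a double bond, and N1-C7 drops to a single bond. The one group that is changed stands on C3: a hydrogen in the hydrogen member, a trifluoromethyl group in the trifluoromethyl member. C3 is itself a reacting atom, and the group sits directly on it, at the carbon where the new bond to N1 forms. Each product is an uncharged five-membered ring, closed through N1, C3, N8, O4 and C7, with the methyl group on N1, the trifluoroethyl group on C7 and the varied group on C3.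

Two barriers that lie 1.0 kcal/mol or less apart count as too close to call; for either member a barrier is the height above the separated molecules; both media are asked on one set of geometries, optimised in the gas phase; the numbers compared are electronic energies at B3LYP-D3(BJ)/def2-SVP.

In the gas phase the barrier is 9.0 kcal/mol for the hydrogen member and 3.1 kcal/mol for the trifluoromethyl member, a gap of 5.9 kcal/mol with the trifluoromethyl member as the lower.

For the hydrogen member the barrier in a conductor-like polarizable continuum model of acetonitrile is 10.8 kcal/mol, for the trifluoromethyl member it is 2.7 kcal/mol: the trifluoromethyl member has the lower one, by 8.1 kcal/mol.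

With the change of medium the hydrogen member's barrier moves by +1.8 kcal/mol and the trifluoromethyl member's by -0.4 kcal/mol; the trifluoromethyl member's barrier less the hydrogen member's makes a gap of -5.9 kcal/mol before the change and of -8.1 kcal/mol after, a move of 2.2 kcal/mol.

For the 67 pairs counted in this class, which 59 reactions make up, 2.5 kcal/mol is the median size of a barrier's move and 0.4 kcal/mol that of a gap's; eight of ten gaps move by 1.6 kcal/mol or less; of the 56 pairs whose gap is called in the gas phase, the order is kept in the conductor-like model of acetonitrile by 51, turned round by none and too close to call for 5; this pair is among those counted.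

Where a further pair of the class comes in, the gap in the gas phase carries over to the conductor-like model of acetonitrile as it is, within 1.6 kcal/mol in eight cases of ten; a barrier by itself moves by 2.5 kcal/mol in the median, at least twice as far as a gap (0.4 kcal/mol); what is counted is how the change of medium carries through a pair, not the error of the continuum model.

This pair's own move of the gap, 2.2 kcal/mol, lies beyond the 1.6 kcal/mol of eight in ten; and the order stands: the lower barrier is the trifluoromethyl member's in the gas phase and in the conductor-like model of acetonitrile.

How often such an estimate holds was counted on some computed cases of the class; for further cases it may hold less often.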